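`C/[C:7]([CH3:9])=[CH:2]/[CH:5]=[N:1]/C1CC1>>C[C:7](=[CH2:9])/[CH:2]=[CH:5]\[NH:1]C1CC1`

`C/[C:7]([CH3:9])=[CH:2]/[CH:5]=[N:1]/c1cccc(Cl)c1>>C[C:7](=[CH2:9])/[CH:2]=[CH:5]\[NH:1]c1cccc(Cl)c1`

Read from left to right, both reactions drawn here are of one class: each is a [1,5] sigmatropic shift of hydrogen from a methyl group, cis to the imine carbon and facing the lone pair of nitrogen, to the nitrogen of a 1-azadiene, giving a dienamine.

Shared by the cyclopropyl member and the 3-chlorophenyl member is the reacting skeleton, the chain N1, C5, C2, C7, C9. In each reactant, N1 is doubly bonded to the imine carbon C5, C5 is singly bonded to C2, and C2 is doubly bonded to C7. C7 carries two methyl groups: C9 is the carbon of one of them, and H9 is one of its hydrogens. The other methyl group takes no part in the bond changes as drawn. In both reactions H9-N1 forms and H9-C9 breaks in the same step. Along the chain, C9-C7 rises to a double bond, C2-C5 rises to a double bond, C7-C2 drops to a single bond and C5-N1 drops to a single bond. The one group that differs stands directly on N1, an atom that gains a bond in the step: it is cyclopropyl in the cyclopropyl member and 3-chlorophenyl in the 3-chlorophenyl member. The first is a three-membered carbon ring; the second is a benzene ring with chlorine meta to its point of attachment. Each product is a dienamine in which N1 carries the former H9, the varied group and C5, and C9 is a methylene end on C7.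

No lower barrier is named where the two lie within 1.0 kcal/mol; either member's barrier starts from the reactant at its lowest located minimum; both levels are asked on one set of geometries, optimised at B3LYP-D3(BJ)/def2-SVP; the numbers compared are electronic energies in the gas phase.

The barriers at B3LYP-D3(BJ)/def2-SVP are 28.6 kcal/mol for the cyclopropyl member and 25.2 kcal/mol for the 3-chlorophenyl member; the gap is 3.4 kcal/mol, and the lower barrier is the 3-chlorophenyl member's.

At ωB97M-V/def2-TZVP the calculation gives 32.4 kcal/mol for the cyclopropyl member and 29.0 kcal/mol for the 3-chlorophenyl member; the 3-chlorophenyl member's is the lower by 3.4 kcal/mol.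

Set against B3LYP-D3(BJ)/def2-SVP, ωB97M-V/def2-TZVP moves the cyclopropyl member's barrier by +3.8 kcal/mol and the 3-chlorophenyl member's by +3.8 kcal/mol; the gap, the 3-chlorophenyl member's barrier less the cyclopropyl member's, stays at -3.4 kcal/mol: no move, to the tenth.

Across 59 counted pairs of 47 reactions in this class, the sizes of the moves have these medians: 3.9 kcal/mol for a barrier, 0.3 kcal/mol for a gap; for eight of ten gaps the move is 0.8 kcal/mol or less; of the 44 pairs whose gap is called at B3LYP-D3(BJ)/def2-SVP, the order is kept at ωB97M-V/def2-TZVP by 39, turned round by none and too close to call for 5; this pair is among those counted.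

With a further pair of the class in view, the estimate of the gap at ωB97M-V/def2-TZVP is the gap at B3LYP-D3(BJ)/def2-SVP, to within 0.8 kcal/mol in eight cases of ten; a single barrier is another matter: its median move, 3.9 kcal/mol, is at least twice the gap's, 0.3 kcal/mol; what is counted is how the change of level carries through a pair, not the error of either level.

With 0.0 kcal/mol, the move of this pair's gap lies within the 0.8 kcal/mol that eight of ten keep; the 3-chlorophenyl member has the lower barrier at B3LYP-D3(BJ)/def2-SVP and at ωB97M-V/def2-TZVP alike: the order holds.

How often such an estimate holds was counted on some computed cases of the class; for further cases it may hold less often.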